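Start with the groups on the reacting atoms, which you can read straight off the drawing: `[NH:6]=[CH2:7].[H]/N=[CH:5]\[CH:1](CN)[NH2:2]>>[H]/N=[CH:5]\[CH2:7][NH2:6].[H]/[N:2]=[CH:1]/CN`. Sorted by what happens to the bonds, this step stands with steps that start from two molecules, from a public data set, recomputed at one level, in which likewise a carbon-carbon bond forms, a hydrogen-nitrogen bond forms, a carbon-carbon bond breaks, a hydrogen-nitrogen bond breaks, a carbon-nitrogen single bond becomes a double bond and a carbon-nitrogen double bond becomes a single bond. The sorting looks at the changing bonds and at which of them share an atom, at nothing beyond in the molecules; the members hold up to 10 non-hydrogen atoms.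

What are you looking at? The small partner is methanimine: a double bond joins N6 to C7, N6 bears one hydrogen and C7 bears two. The other partner has C1 at its centre. What sits on C1? Four things: a hydrogen, an aminomethyl group, the amino nitrogen N2 and the imine carbon C5. C5 bears one hydrogen and has a double bond to a nitrogen that bears one hydrogen. N2 bears two hydrogens, and one of them is the named H2.

Which bonds change? Two bonds form: C7-C5 and N6-H2. Two bonds break: C1-C5 and N2-H2. C1-N2 rises to a double bond, and C7-N6 drops to a single bond. At the saddle point the reacting atoms form a ring of six atoms: C5, C1, N2, H2, N6 and C7.

What comes out? Two molecules. In one, the new C7-C5 bond joins the imine carbon C5 to C7, now a methylene carbon, and N6 bears two hydrogens, the former H2 among them. In the other, C1 bears a hydrogen and the aminomethyl group, and its new double bond runs to N2, which bears one hydrogen.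

Both barriers count from the separated molecules, at B3LYP-D3(BJ)/def2-SVP in the gas phase, with geometries and harmonic frequencies of that level; in this class two molecules meet at the saddle point. Zero-point energy is what a molecule's vibrations keep at absolute zero; a barrier takes in its change from starting point to saddle point. In electronic energy the barrier is 48.8 kcal/mol, with zero-point energy 47.9 kcal/mol: this step's correction comes to -0.9 kcal/mol. 91 of this class's steps give a median correction of -1.6 kcal/mol; their middle four fifths span -3.0 kcal/mol to -0.1 kcal/mol; the step told here lies inside that range. For a further step of the class: its electronic barrier less 1.6 kcal/mol, margin 1.5 kcal/mol: enough in at least four of five counted steps. Checked on this step itself: 47.2 kcal/mol from the rule, 47.9 kcal/mol from the calculation, a distance of 0.7 kcal/mol, inside the margin. B3LYP-D3(BJ)/def2-SVP puts this step's electronic barrier too low: on the same geometries ωB97M-V/def2-TZVP gives 61.1 kcal/mol.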